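The bonds to make and break, named by their atom labels, can be read from this reaction: `C[N+:4](=[CH2:7])[N-:6]C(=O)C(F)(F)F.Brc1ccc([C:2]#[CH:5])cc1>>C[N:4]1[CH2:7][CH:5]=[C:2](c2ccc(Br)cc2)[N:6]1C(=O)C(F)(F)F`. As drawn, from left to right, this step is a 1,3-dipolar cycloaddition of an azomethine imine to an alkyne.

C7-C5 is a new bond and N6-C2 is a new bond. C7-N4 drops to a single bond, and C5-C2 drops to a double bond. The azomethine imine is a chain of three atoms: the methylene carbon C7, then N4, then N6. N4 carries a methyl group and the formal positive charge. N6 carries the formal negative charge and a trifluoroacetyl group, attached through its carbonyl carbon. The alkyne is a terminal one. C5 is its end carbon and carries one hydrogen. C2 carries a phenyl ring with a bromine in the para position. The new bonds pair the methylene end of the imine with the hydrogen-bearing alkyne carbon, and the acylated nitrogen with the aryl-bearing alkyne carbon. The formal charges on N4 and N6 are gone in the product, a neutral five-membered ring of N4, C7, C5, C2 and N6. In that ring, C7 is a methylene group between N4 and C5, and the double bond lies between the hydrogen-bearing carbon and the aryl-bearing carbon. N6 is an amide nitrogen, bonded to N4, to C2 and to the trifluoroacetyl carbonyl carbon.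

A barrier is counted from the separated molecules; nothing was optimised in a solvent model: the gas-phase geometries are kept, and the energy in such a model is computed on them as they are; the barriers told here are electronic energies, all at B3LYP-D3(BJ)/def2-SVP. From the gas phase to a conductor-like polarizable continuum model of acetonitrile this step's barrier goes from 4.5 kcal/mol to 6.4 kcal/mol; that makes a shift of +1.9 kcal/mol. Across the 187 steps counted in this class, the median of the shifts is +3.1 kcal/mol, and +1.7 kcal/mol to +5.7 kcal/mol is the span of eight in ten; this step, itself counted, lies within that span. If a further step of this class is in question, its barrier in the gas phase plus 3.1 kcal/mol stands for the one in the conductor-like model of acetonitrile; the margin on that is 2.6 kcal/mol, the farthest that the span runs from its median; that margin is on the change of medium alone; at 2.6 kcal/mol the margin is over half of the median's 3.1 kcal/mol: the rule says which way the barrier shifts rather than how far. Carried out on this step, the rule gives 4.5 kcal/mol plus 3.1 kcal/mol, that is 7.6 kcal/mol, beside 6.4 kcal/mol computed in the conductor-like model of acetonitrile, so that 1.2 kcal/mol lies between the two, inside the margin; had nothing been added, 1.9 kcal/mol would lie between the two. B3LYP-D3(BJ)/def2-SVP puts this step's gas-phase barrier too low: on the same geometries ωB97M-V/def2-TZVP gives 12.2 kcal/mol.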